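`[H]/[O+:8]=[C-:6]\[CH:4]1C(O)=CC[C:1]1=O`

The question is which bonds change in this step, what barrier the calculation gives it, and what allowance its class leaves for a next step. C6-C1 has to be made and C1-C4 has to be broken in `[H]/[O+:8]=[C-:6]\[CH:4]1C(O)=CC[C:1]1=O>>O=[C:1]1CC=C(O)[CH:4]=[C:6]1[OH:8]`. The steps of one class all share one pattern of changing bonds between the same elements; in this step a carbon-carbon bond forms, a carbon-carbon bond breaks, a carbon-carbon single bond becomes a double bond and a carbon-oxygen double bond becomes a single bond; the members are steps that start from one molecule, taken from a public data set and computed anew. For the class it counts which bonds change and which of them share an atom, nothing else in the molecule; no member has more than 10 non-hydrogen atoms. The reactant is a five-membered carbon ring with a side chain of one carbon and one oxygen. C1 is the ketone carbon of the ring: it carries a doubly bonded oxygen and is joined to C4 and to a ring methylene. C4 carries one hydrogen and is joined to C1, to the side-chain carbon C6, and to a ring carbon that bears a hydroxyl group and a ring double bond. C6 has two neighbours, C4 and O8, and carries a formal negative charge. O8, doubly bonded to C6, carries a formal positive charge and one hydrogen. C6-O8 drops to a single bond and C6-C4 rises to a double bond. The product is a six-membered ring. C6 stands in it between C1 and C4 and bears a hydroxyl group through O8, C1 is bonded to C6 in place of C4, and the formal charges are gone. Barriers from the minimum at the reactant end of the path, in electronic energy, in the gas phase, on geometries optimised at B3LYP-D3(BJ)/def2-SVP. 15.4 kcal/mol at M06-2X/def2-TZVP, 16.9 kcal/mol at ωB97M-V/def2-TZVP: this step's barrier moves by +1.5 kcal/mol between the two. That move has a median of +1.8 kcal/mol in its class (62 steps computed alike) and runs from +1.2 kcal/mol to +3.1 kcal/mol in eight of ten: this step lies inside that span. The barrier at ωB97M-V/def2-TZVP of a next step computed alike is estimated by its barrier at M06-2X/def2-TZVP with the class's median added, give or take 1.3 kcal/mol: in the class itself that held for eight of ten or more of the steps. This step's own barriers, 15.4 kcal/mol at M06-2X/def2-TZVP and 16.9 kcal/mol at ωB97M-V/def2-TZVP, differ by 1.5 kcal/mol; adding the median gives 17.2 kcal/mol and leaves 0.3 kcal/mol: within the allowance. This step belongs to the 62 steps counted.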